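The forecaster could see the drawn structures, the list of changing bonds and the kind of calculation that was asked for; it could see no length, no bond order and no energy. The reactant is `C[C:3](=O)[C@@H:7](N)[C@H:4](C)[O:2]O`. In it the acetyl carbon C3 is bonded to C7, which carries the amino group, and C7 is bonded to C4, which carries a methyl group and the hydroperoxy oxygen O2. The products are `C/[CH:4]=[CH:7]/N` and `C[C:3](=O)[O:2]O`. Between these drawings C3-O2 forms, C7-C3 breaks and C4-O2 breaks, while C4-C7 rises to a double bond. The reacting atoms C3, C7, C4 and O2 make up a ring of four atoms at the transition state.

The forecaster reasoned that a four-membered ring of reacting atoms gives poor orbital overlap, so that the barrier should be very high when no catalyst helps. It expected some relief from the amino group on C7, which it thought could stabilise positive charge on the fragment of C4 and C7. The forecaster judged the acyl carbon C3 to be electrophilic, so that a lone pair on O2 could attack it. From these features it concluded that the barrier should lie somewhat below what it thought usual for unactivated cases of this type. For the geometry the forecaster pictured the acyl group caught in transfer. The bond from C7 to C3 should then be stretched markedly, and the contact from C3 to O2 should remain well above a normal bond length of the ester type. The forecaster assumed strong stretching of the breaking bonds and a costly reaction, and it therefore expected a late transition state.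

The saddle point and the energies are the RGD1 data set's: electronic energies at B3LYP-D3/TZVP in the gas phase, each side as the set optimised it, each molecule on its own. The set assigned the saddle point to this reaction with a trained classifier and reports no path followed from it at a DFT level. Bond orders (Wiberg, IAO basis) and IAO charges are ours, at B3LYP-D3(BJ)/def2-SVP on the set's geometries.

The geometry of the acyl transfer comes first. The optimised saddle point has C3-O2 at 1.69 Å at the transition state. For this new bond, the forecast of 1.90 Å for C3-O2 came out 0.21 Å too long. The bond that the acetyl group gives up appears as C7-C3 at 1.86 Å. The forecast of 2.00 Å for C7-C3 came out 0.14 Å too long, which counts as a hit. The third side of the ring is C4-O2 at 2.08 Å.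

The bond orders describe the same picture in another measure. The analysis shows C3-O2 with a bond order of 0.58 and C7-C3 with a bond order of 0.53. Of the two breaking bonds, the bond order of C4-O2 at the transition state, 0.27, is smaller than that of C7-C3, 0.53. The carbon-carbon side of the ring appears as C4-C7 with a bond order of 1.26 at the transition state. Expressed as shares of each bond's change between reactant and product, C3-O2 has made 53% of its change in bond order, and C7-C3 has made 44% of its change in bond order. For the carbon-oxygen bond at C4, C4-O2 has made 71% of its change in bond order. Within the ring, C4-O2 is further along than C3-O2 at the transition state, and C4-O2 is further along than C7-C3 at the transition state. Over the whole set, the three forming and breaking bonds have made 56% of their change in bond order on average at the transition state. On the position of the saddle point between the two sides, the blind forecast that the transition state would be late does not hold: the saddle point is central.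

The energies remain. The two sides differ by a 2.9 kcal/mol reaction energy. The back reaction faces a 48.3 kcal/mol reverse barrier above the separate products. In the forward direction the calculation finds a 51.2 kcal/mol barrier above the reactant. As to that height, the blind forecast of 70.0 kcal/mol for the barrier came out 18.8 kcal/mol too high.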